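I start with the bonds in `FC(F)[CH2:1][OH:8].C[C:3](C)=[N:2]c1cc(F)cc(F)c1>>FC(F)[CH:1]=[O:8].C[CH:3](C)[NH:2]c1cc(F)cc(F)c1`. H1-C1 breaks and O8-H8 breaks. H1-C3 forms and H8-N2 forms. So H1 goes from C1 to C3, and H8 goes from O8 to N2. C1-O8 rises to a double bond. C3-N2 drops to a single bond. C1 carries the difluoromethyl group, C3 carries two methyl groups, and N2 carries a benzene ring with two fluorine atoms. The step drawn here, read from left to right, is an uncatalysed transfer of two hydrogens from an alcohol to an imine.

Three questions stand open for me. How high is the saddle point between these two ends? Does that height stay one number when I change the kind of energy I quote? Where does the step end, measured against where it began? I take them in turn.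

I need a reference before any number. Here the level is ωB97M-V/def2-TZVP//B3LYP-D3(BJ)/def2-SVP in the gas phase, energies are told in electronic energy and a barrier is measured from the separated molecules, save where something else is named.

I begin with the bare electronic energy. For this saddle point I write down a barrier that comes to 29.5 kcal/mol in electronic energy above the separated molecules at ωB97M-V/def2-TZVP//B3LYP-D3(BJ)/def2-SVP in the gas phase. That is my anchor.

Next I bring in zero-point energy. With that term included, I have a barrier that comes to 28.5 kcal/mol in electronic energy with zero-point energy above the separated molecules at ωB97M-V/def2-TZVP//B3LYP-D3(BJ)/def2-SVP in the gas phase. Enthalpy is my next stop. Here I note a barrier that comes to 27.7 kcal/mol in enthalpy above the separated molecules at ωB97M-V/def2-TZVP//B3LYP-D3(BJ)/def2-SVP in the gas phase.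

Free energy is the next kind, and I start with every mode harmonic. The calculation gives the step a barrier that comes to 42.6 kcal/mol in free energy (harmonic, 1 atm) above the separated molecules at ωB97M-V/def2-TZVP//B3LYP-D3(BJ)/def2-SVP in the gas phase. Set beside the first number, the barrier, counted from the separated molecules, rises by 13.1 kcal/mol when free energy (harmonic, 1 atm) takes the place of electronic energy at B3LYP-D3(BJ)/def2-SVP in the gas phase.

The soft vibrations are the next thing to treat. Low modes after Grimme means that each vibration's entropy lies between that of a harmonic oscillator and that of a free rotor, the softer the vibration the closer to the rotor, while zero-point energy and enthalpy stay harmonic. With that treatment I arrive at a barrier that comes to 43.2 kcal/mol in free energy (low modes after Grimme, 1 atm) above the separated molecules at ωB97M-V/def2-TZVP//B3LYP-D3(BJ)/def2-SVP in the gas phase.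

The standard state comes next. I go back to harmonic modes and switch it. That yields a barrier that comes to 40.7 kcal/mol in free energy (harmonic, 1 M) above the separated molecules at ωB97M-V/def2-TZVP//B3LYP-D3(BJ)/def2-SVP in the gas phase. Then I bring the Grimme treatment back with that same standard state, and I land on a barrier that comes to 41.3 kcal/mol in free energy (low modes after Grimme, 1 M) above the separated molecules at ωB97M-V/def2-TZVP//B3LYP-D3(BJ)/def2-SVP in the gas phase.

Now I turn to the end of the path. I note a reaction energy of 13.0 kcal/mol in electronic energy between the minima at the two ends of the path at B3LYP-D3(BJ)/def2-SVP in the gas phase. I read a reaction energy of 13.0 kcal/mol in electronic energy between the minima at the two ends of the path at ωB97M-V/def2-TZVP//B3LYP-D3(BJ)/def2-SVP in the gas phase.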